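Take the step as drawn before trusting any number: `C[N+:10](=[CH2:4])[CH-:5]/[C:8](C)=[C:2](/C(F)F)[CH3:3]>>C[N:10]([CH3:4])/[CH:5]=[C:8](/C)[C:2](C(F)F)=[CH2:3]`. C3 is a methyl carbon on C2, and C2 also carries the difluoromethyl group. The double-bond partner of C2 is C8, which has a methyl group of its own and is joined to C5. C5 carries the formal negative charge. Next to it stands N10, with the formal positive charge, a methyl group and a double bond to the methylene carbon C4.

What has to change between the two sides? H3 moves from C3 to C4: H3-C4 forms and H3-C3 breaks. In the drawing, C3-C2 rises to a double bond, C8-C5 rises to a double bond, C2-C8 drops to a single bond and N10-C4 drops to a single bond. As drawn, from left to right, this step is a [1,6] shift of hydrogen from a methyl group, cis to the dipole on the far carbon of the vinyl group, to the methylene end of a vinyl azomethine ylide, giving an N-methyl-1-aminodiene.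

The drawing gives the connections and stops there. How high is the saddle point? And how much of that answer belongs to the level of theory? The saddle point and the minima on both sides were optimised at B3LYP-D3(BJ)/def2-SVP, and every other level here is a single point on those geometries. What follows is electronic energy at B3LYP-D3(BJ)/def2-SVP in the gas phase, with each barrier counted from the reactant at its lowest located minimum, wherever nothing else is named.

What does the geometry's own level say? The step comes out with a barrier of 4.0 kcal/mol in electronic energy above the reactant at its lowest located minimum at B3LYP-D3(BJ)/def2-SVP in the gas phase. From reactant to product, the calculation finds a reaction energy of -21.0 kcal/mol in electronic energy between the reactant and the product, each at its lowest located minimum at B3LYP-D3(BJ)/def2-SVP in the gas phase.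

Is that barrier tied to this one level? The first single point to ask keeps the basis set and replaces the functional, and it yields a barrier of 4.2 kcal/mol in electronic energy above the reactant at its lowest located minimum at ωB97X-D/def2-SVP//B3LYP-D3(BJ)/def2-SVP in the gas phase. For the two ends, the same single point has a reaction energy of -24.2 kcal/mol in electronic energy between the reactant and the product, each at its lowest located minimum at ωB97X-D/def2-SVP//B3LYP-D3(BJ)/def2-SVP in the gas phase. In electronic energy in the gas phase, the change from B3LYP-D3(BJ)/def2-SVP to ωB97X-D/def2-SVP//B3LYP-D3(BJ)/def2-SVP moves the barrier, counted from the reactant at its lowest located minimum, by 0.2 kcal/mol: the two values count as about the same.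

What happens when the basis set is swapped as well? The next single point keeps that second functional on a new basis set and arrives at a barrier of 6.9 kcal/mol in electronic energy above the reactant at its lowest located minimum at ωB97X-D/def2-TZVP//B3LYP-D3(BJ)/def2-SVP in the gas phase. Its figure for the two ends is a reaction energy of -22.1 kcal/mol in electronic energy between the reactant and the product, each at its lowest located minimum at ωB97X-D/def2-TZVP//B3LYP-D3(BJ)/def2-SVP in the gas phase. In electronic energy in the gas phase, the change from B3LYP-D3(BJ)/def2-SVP to ωB97X-D/def2-TZVP//B3LYP-D3(BJ)/def2-SVP raises the barrier, counted from the reactant at its lowest located minimum, by 2.9 kcal/mol.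

One check remains: a third functional on that same basis set. This single point reports a barrier of 7.5 kcal/mol in electronic energy above the reactant at its lowest located minimum at M06-2X/def2-TZVP//B3LYP-D3(BJ)/def2-SVP in the gas phase. For reactant and product it has a reaction energy of -22.0 kcal/mol in electronic energy between the reactant and the product, each at its lowest located minimum at M06-2X/def2-TZVP//B3LYP-D3(BJ)/def2-SVP in the gas phase. In electronic energy in the gas phase, the change from B3LYP-D3(BJ)/def2-SVP to M06-2X/def2-TZVP//B3LYP-D3(BJ)/def2-SVP raises the barrier, counted from the reactant at its lowest located minimum, by 3.5 kcal/mol.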